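What could the forecaster see, and what could it not? It had the drawn structures, the list of bonds that change, and the level and medium of the coming calculation. It had no number: no energy, no length, no bond order. The reaction as drawn is `[H]/[N:4]=[N:2]/C[CH:1](N)[OH:5]>>N[C:1](C[NH:2][NH2:4])=[O:5]`. On the left, C1 carries an amino group, the hydroxyl group O5-H5 and the hydrogen H1. A methylene carbon joins C1 to N2, and N2 is doubly bonded to N4, which carries a hydrogen of its own. On the right, C1 is an amide carbon and the two nitrogens form a hydrazine chain. Two bonds form, N2-H1 and N4-H5, and two break, C1-H1 and O5-H5. C1-O5 rises to a double bond and N2-N4 drops to a single bond.

What could be argued from this alone? The forecaster reasoned that H5 would have a comfortable route from O5 to N4. It thought the transfer of H1 would be bent and awkward, with only the methylene carbon between C1 and N2. That awkward transfer should push the barrier up. The amino group on C1 should ease the departure of H1. The forecaster concluded that the barrier would sit between these opposing pulls. It reasoned that the transfer of H5 should be the more advanced, because the hydroxyl hydrogen would be the more acidic and its route the easier. It guessed a length for each forming bond on those grounds, with N4-H5 the shorter of the two. The forecaster concluded that the transition state would be central, with one transfer advanced and the other lagging.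

What has to be fixed before any energy means anything? The convention does: energies are given in electronic energy at ωB97M-V/def2-TZVP//B3LYP-D3(BJ)/def2-SVP in the gas phase, unless something else is named, and a barrier is counted from the minimum at the reactant end of the path. And what does the step give back between its two ends? The step as a whole carries a -27.3 kcal/mol reaction energy in electronic energy between the minima at the two ends of the path at ωB97M-V/def2-TZVP//B3LYP-D3(BJ)/def2-SVP in the gas phase. How high, then, is the climb? The calculation gives a barrier of 55.7 kcal/mol in electronic energy above the minimum at the reactant end of the path at ωB97M-V/def2-TZVP//B3LYP-D3(BJ)/def2-SVP in the gas phase. The blind forecast of 38.0 kcal/mol for the barrier in electronic energy above the minimum at the reactant end of the path at ωB97M-V/def2-TZVP//B3LYP-D3(BJ)/def2-SVP in the gas phase lies 17.7 kcal/mol under the calculated value.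

Where do the two travelling hydrogens stand at the top of that climb? Take H5, which starts on oxygen. The optimised structures have an O5-H5 distance of 0.97 Å at the reactant end of the path and an O5-H5 distance of 1.34 Å at the transition state. The bond that receives it comes in with an N4-H5 distance of 1.02 Å at the product end of the path and an N4-H5 distance of 1.18 Å at the transition state. The forecast of 1.25 Å for N4-H5 is 0.07 Å longer than the calculated value and counts as a hit.

What about H1? On the carbon side, the computed path has a C1-H1 distance of 1.12 Å at the reactant end of the path and a C1-H1 distance of 1.38 Å at the transition state. On the nitrogen side it has an N2-H1 distance of 1.02 Å at the product end of the path and an N2-H1 distance of 1.60 Å at the transition state. The forecast of 1.40 Å for N2-H1 is 0.20 Å shorter than the calculated value.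

Distances between different pairs of atoms cannot be compared directly, so what measure can? For that question, the bond orders are of Wiberg's kind, in the IAO basis and the charges are IAO charges, at B3LYP-D3(BJ)/def2-SVP. Among the forming bonds, the bond order of N4-H5 at the transition state, 0.58, is larger than that of N2-H1, 0.32. Among the breaking bonds, the bond order of C1-H1 at the transition state, 0.51, is larger than that of O5-H5, 0.32. The two bonds between heavy atoms appear as C1-O5 with a bond order of 1.26 at the transition state and N2-N4 with a bond order of 1.50.

How far has each bond come on its own scale? N4-H5 stands at 60% of its change in bond order, and O5-H5 stands at 61% of its change in bond order. C1-H1 stands at 44% of its change in bond order, and N2-H1 stands at 36% of its change in bond order. At the transition state, O5-H5 and N4-H5 are about equally far along. Is there a stop along the way? The path has a single stage. On average the four forming and breaking bonds stand at 50% of their change in bond order at the transition state. The blind forecast that the transition state would be central holds: the saddle point is central.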